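In `[N-:9]=[N+:3]=[O:8].COc1ccc([C:5]#[CH:7])cc1>>COc1ccc(-[c:5]2[o:8][n:3][n:9][cH:7]2)cc1` two bonds have to form, O8-C5 and N9-C7. Nothing is drawn as breaking outright, yet O8-N3 drops to a single bond, C5-C7 drops from a triple to a double bond, and C5, O8, N3, N9 and C7 close into a ring of five atoms.

What is varied? The partner `[N-]=[N+]=O` stays as it is in both reactions. The other reactant is `[CH:7]#[C:5]c1ccc(OC)cc1`, with 4-methoxyphenyl on C5, or `[CH:7]#[C:5]B(OC)OC`, with dimethoxyboryl in that same position. C5 gains a bond in this step, and the varied group stands directly on it. C7, at the other end of the triple bond, carries its hydrogen in both reactions.

That leaves three questions. Does the exchange at C5 move the barrier, and in which direction? Does the transition state respond at O8-C5, at N9-C7, or at neither? Where does each reaction end?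

Take the barrier. The level is ωB97M-V/def2-TZVP//B3LYP-D3(BJ)/def2-SVP in the gas phase, the energies are given in electronic energy and a barrier is counted from the separated molecules, unless something else is named. In the calculation, from the 4-methoxyphenyl member to the dimethoxyboryl member the barrier in electronic energy above the separated molecules at ωB97M-V/def2-TZVP//B3LYP-D3(BJ)/def2-SVP in the gas phase goes down by 1.4 kcal/mol, from 28.9 kcal/mol to 27.5 kcal/mol.

Now the transition state of each member, one forming bond at a time. O8-C5 is the bond that reaches the substituted atom, and N9-C7 is the one that reaches the carbon with the hydrogen. How far has each come, and how evenly do they form? Bond orders are Wiberg bond orders in the IAO basis, at B3LYP-D3(BJ)/def2-SVP. The two members are about the same in the mean share of their change in bond order that the two forming bonds have made, the share of its change in bond order that O8-C5 has made, the share of its change in bond order that N9-C7 has made and the synchronicity, all at the transition state. Along the path as a whole, the transition state is early in both members.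

What about the end of the step, with the ring closed and both products relaxed? The calculation finds that the reaction energy in electronic energy between the separate, relaxed molecules of the two sides at ωB97M-V/def2-TZVP//B3LYP-D3(BJ)/def2-SVP in the gas phase for the 4-methoxyphenyl member, -46.8 kcal/mol, is lower than that for the dimethoxyboryl member, -42.2 kcal/mol.

The two barriers can also be read at the level used for the geometries: the barrier in electronic energy above the separated molecules at B3LYP-D3(BJ)/def2-SVP in the gas phase for the dimethoxyboryl member, 21.0 kcal/mol, is lower than that for the 4-methoxyphenyl member, 22.8 kcal/mol.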